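Let us begin at the board with the partner that never changes, the dienophile `O=C1C=C(F)C(=O)[CH:9]=[CH:8]1`. C8 and C9 each carry one hydrogen and share a double bond, and each is bonded to a carbonyl carbon. The fluorine stands on the other double bond of that six-membered ring. Next to it we draw a diene, `CO/[CH:5]=[CH:4]/[CH:6]=[CH2:2]`. C2 is a methylene end, C6 and C4 are the inner carbons, and C5 bears the methoxy group.

Now we join the two and write the whole change as `CO/[CH:5]=[CH:4]/[CH:6]=[CH2:2].O=C1C=C(F)C(=O)[CH:9]=[CH:8]1>>CO[C@H:5]1[CH:4]=[CH:6][CH2:2][C@@H:9]2C(=O)C(F)=CC(=O)[C@H:8]12`. Two bonds form, C2-C9 and C5-C8, and in each member the reacting atoms make a ring of six atoms at the transition state. On the diene side, C6-C4 rises to a double bond. C2-C6 drops to a single bond, and C4-C5 drops to a single bond. On the dienophile side, C9-C8 drops to a single bond.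

What differs from member to member? Only the group on C5, and we can write the other three dienes beneath the one we have: the methyl diene `[CH2:2]=[CH:6]/[CH:4]=[CH:5]/C`, the bromo diene `[CH2:2]=[CH:6]/[CH:4]=[CH:5]/Br` and the fluoro diene `[CH2:2]=[CH:6]/[CH:4]=[CH:5]/F`. That group stands directly on a reacting atom, while C2 at the other end of the diene carries none. As drawn, the methoxy group binds C5 through oxygen and the methyl group binds it through carbon. In the bromo and fluoro members a halogen stands on C5 itself, so those two make a natural pair on the board.

What should that one change do to the barrier? The forecaster reasoned that the barrier would depend on how well the diene could push electron density toward the dienophile. The forecaster expected that the methoxy group would give the lowest barrier because it would be the best lone-pair donor. The methyl group would come second with weaker donation and no inductive pull. The forecaster thought that both halogens would deactivate the diene because their inductive pull would compete with their lone pairs. Fluorine's lone pairs should be held tightest, and its diene should be the poorest donor of the four with the highest barrier. The forecaster mistakenly took bromine's lone pairs to mix better with the diene, when fluorine's in fact overlap better with a carbon π system, and added that bromine's pull should be milder. The forecaster expected that the bromo member would sit between the methyl member and the fluoro member.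

We need one convention before any energy goes on the board: what follows is electronic energy at ωB97M-V/def2-TZVP on geometries from B3LYP-D3(BJ)/def2-SVP in the gas phase, with each barrier counted from the separated molecules, wherever nothing else is named. The members are compared by their exo transition states, and the endo ones are left out.

For the barriers themselves, the blind forecast that the barriers would rise in the order the methoxy member, the methyl member, the bromo member and the fluoro member holds as far as the calculation tells them apart: in rising order of the barrier in electronic energy above the separated molecules at ωB97M-V/def2-TZVP//B3LYP-D3(BJ)/def2-SVP in the gas phase: the methyl member, 14.5 kcal/mol, and the methoxy member, 15.0 kcal/mol, about the same; the fluoro member, 16.9 kcal/mol, and the bromo member, 17.6 kcal/mol, about the same. All of this spans a range of 3.1 kcal/mol between the lowest and the highest value of the barrier in electronic energy above the separated molecules at ωB97M-V/def2-TZVP//B3LYP-D3(BJ)/def2-SVP in the gas phase in the series.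

Let us now put a second column beside the barriers, and we take one quantity at a time. In rising order of the reaction energy in electronic energy between the separate, relaxed molecules of the two sides at ωB97M-V/def2-TZVP//B3LYP-D3(BJ)/def2-SVP in the gas phase: the bromo member, -46.7 kcal/mol, and the fluoro member, -45.7 kcal/mol, about the same; the methyl member, -43.8 kcal/mol; the methoxy member, -40.2 kcal/mol. Does the reaction energy go along with the barrier here?

Among the four members, in every pair that differs in both, the lower barrier in electronic energy above the separated molecules at ωB97M-V/def2-TZVP//B3LYP-D3(BJ)/def2-SVP in the gas phase goes with the higher reaction energy between the separate, relaxed molecules of the two sides.

Next we turn to the geometry at the transition state, beginning with the bond at the methylene end. In rising order of the length of C2-C9 at the transition state: the methoxy member, 2.09 Å; the methyl member, 2.13 Å, and the bromo member, 2.16 Å, about the same; the fluoro member, 2.22 Å. And the C2-C9 distance beside the barrier?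

Among the four members, in every pair that differs in both, the lower barrier in electronic energy above the separated molecules at ωB97M-V/def2-TZVP//B3LYP-D3(BJ)/def2-SVP in the gas phase goes with the shorter C2-C9 distance at the transition state; in one further pair the barrier differs though that distance does not.

We move across to the other forming bond, the one at the carbon that bears the group. Here the optimised structures have a C5-C8 distance of 2.40 Å at the transition state of the methoxy member and a C5-C8 distance of 2.37 Å at the transition state of the methyl member. For the pair with a halogen on C5 we write down a C5-C8 distance of 2.34 Å at the transition state of the bromo member and a C5-C8 distance of 2.28 Å at the transition state of the fluoro member. How does the C5-C8 distance sit beside the barrier?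

Among the four members, in every pair that differs in both, the lower barrier in electronic energy above the separated molecules at ωB97M-V/def2-TZVP//B3LYP-D3(BJ)/def2-SVP in the gas phase goes with the longer C5-C8 distance at the transition state; in one further pair the barrier differs though that distance does not.

We need another convention before we ask how far each bond has come: by bond order is meant the Wiberg bond order in the IAO basis, at B3LYP-D3(BJ)/def2-SVP. Let us take the methoxy member here: C2-C9 has made 45% of its change in bond order at the transition state of the methoxy member, and C5-C8 has made 28% of its change in bond order. On the fluoro member, C2-C9 has made 36% of its change in bond order at the transition state of the fluoro member, and C5-C8 has made 32% of its change in bond order. At the transition state of the fluoro member, C2-C9 and C5-C8 are about equally far along. Stepping back to look at the whole column of members, the transition state is early in all four members.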